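What can be trusted before any calculation? Only the drawings, so start there. `O=[C:3]=[CH:8]Br` is bromoketene: C3 is the central carbon, doubly bonded to its oxygen and to C8, and C8 bears the bromine and one hydrogen. `Fc1cc(F)cc([CH:6]=[O:1])c1` is an aldehyde: C6 bears one hydrogen and the aryl group with its two fluorines, and it is doubly bonded to O1. The bromine thus sits on one reacting carbon and the aryl group on the other.

Which bonds must change? The whole step is `O=[C:3]=[CH:8]Br.Fc1cc(F)cc([CH:6]=[O:1])c1>>O=[C:3]1[C@@H:8](Br)[C@@H:6](c2cc(F)cc(F)c2)[O:1]1`. Two bonds form, C8-C6 and C3-O1. C8-C3 drops to a single bond, and C6-O1 drops to a single bond. The product as drawn is a four-membered lactone, `O=C1O[C@H](c2cc(F)cc(F)c2)[C@@H]1Br` on one path and `O=C1O[C@@H](c2cc(F)cc(F)c2)[C@@H]1Br` on the other.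

Both paths make the same bonds, so the list of bonds cannot tell them apart. What tells them apart is the name: the cis lactone path and the trans lactone path. In the cis lactone the bromine and the aryl group stand on one side of the ring, and in the trans lactone on opposite sides. C8 has the same configuration in both drawings, and C6 is the centre that differs.

What could one say from the structures alone? The forecaster pictured an attractive contact between the lone pairs of the bromine and C6 on the cis lactone path. It thought that the flat aryl group would meet the bromine with a small penalty at the transition state. The trans lactone path should lose that contact, and it should gain little relief in exchange. The forecaster expected that the cis lactone path would have the lower barrier, and it guessed a definite size for the gap.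

Barriers are counted from the separated molecules; unless something else is named they are given in electronic energy, in the gas phase, at ωB97M-V/def2-TZVP//B3LYP-D3(BJ)/def2-SVP. The blind forecast that the cis lactone path would have the lower barrier does not hold: the barrier in electronic energy above the separated molecules at ωB97M-V/def2-TZVP//B3LYP-D3(BJ)/def2-SVP in the gas phase on the trans lactone path, 18.4 kcal/mol, is lower than that on the cis lactone path, 20.6 kcal/mol. On the size of the margin, the blind forecast of 1.5 kcal/mol for the gap by which the cis lactone path would lie below the other, both barriers taken in electronic energy above the separated molecules at ωB97M-V/def2-TZVP//B3LYP-D3(BJ)/def2-SVP in the gas phase, came out 3.7 kcal/mol too large.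

The next thing to ask is what the bonds are doing at each saddle point. By bond order is meant the Wiberg bond order in the IAO basis, at B3LYP-D3(BJ)/def2-SVP. Where on the way from reactants to product do the two saddle points stand? The transition state is early in both paths.

Take the cis lactone path. Which of the two new bonds has moved further there? C3-O1 is further along than C8-C6 at the transition state of the cis lactone path, and C3-O1 has covered 47% of the way to its product bond order at the transition state of the cis lactone path. Now the same question for the trans lactone path, with the same two bonds in view. C3-O1 is further along than C8-C6 at the transition state of the trans lactone path, and C3-O1 has covered 55% of the way to its product bond order at the transition state of the trans lactone path.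

With both saddle points described, what does the comparison of the barriers come to? The trans lactone path is favoured over the cis lactone path, of the paths computed, and the barrier in electronic energy above the separated molecules at ωB97M-V/def2-TZVP//B3LYP-D3(BJ)/def2-SVP in the gas phase of the trans lactone path lies 2.2 kcal/mol below that of the cis lactone path.

A sceptic looks for the source of that gap, and the products are the obvious place to begin. Do the two lactones differ in their reaction energies? The reaction energy in electronic energy between the separate, relaxed molecules of the two sides at ωB97M-V/def2-TZVP//B3LYP-D3(BJ)/def2-SVP in the gas phase on the cis lactone path, -33.4 kcal/mol, and that on the trans lactone path, -33.8 kcal/mol, are about the same.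

Then the transition states themselves. Do the paths differ in how much bonding has been done overall? The two paths are about the same in the mean share of their change in bond order that the two forming bonds have made and the share of its change in bond order that C8-C6 has made, all at the transition state. And the balance between the two forming bonds? The synchronicity at the transition state of the trans lactone path, 0.58, is smaller than that at the transition state of the cis lactone path, 0.67.

One last question concerns the energies at the level that supplied the geometries. The barrier in electronic energy above the separated molecules at B3LYP-D3(BJ)/def2-SVP in the gas phase on the trans lactone path, 11.6 kcal/mol, is lower than that on the cis lactone path, 14.7 kcal/mol.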